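What does this step between acetic acid and methyloxirane do to its bonds, and how should I quote its barrier?

Take the reaction as drawn, `C[C:8](O)=[O:3].O1[CH2:5][CH:6]1[CH3:7]>>C[C:8](O)([OH:3])[CH2:5]O[CH:6]=[CH2:7]`, and read off the groups on and next to its reacting atoms.

The class of this step gathers steps that start from two molecules, drawn from a public data set and recomputed at one level, in each of which, as here, a carbon-carbon bond forms, a hydrogen-oxygen bond forms, a carbon-carbon bond breaks, a carbon-hydrogen bond breaks, a carbon-carbon single bond becomes a double bond and a carbon-oxygen double bond becomes a single bond. In the steps of one class the same bonds change and the same ones share an atom; the members have at most 10 non-hydrogen atoms.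

In acetic acid, C8 is the carboxyl carbon: it bears a methyl group and a hydroxyl group and is double-bonded to O3. Methyloxirane is a three-membered ring of oxygen, C5 and C6. C5 is a methylene carbon with two hydrogens. C6 bears one hydrogen and the methyl carbon C7, and H7 is one of the three hydrogens on C7.

Now the changes. C5-C8 forms, joining the two molecules, and C6-C5 breaks, which opens the three-membered ring. C7-H7 breaks and H7-O3 forms. C6-C7 rises to a double bond, and C8-O3 drops to a single bond. At the saddle point the reacting atoms C5, C6, C7, H7, O3 and C8 form a ring of six atoms.

The product is an open chain. C6 and C7 make a vinyl group on the oxygen, which links it to C5, and C8 now bears the methyl group, C5 and two hydroxyl groups, one of them made of O3 and H7.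

In this class two molecules meet at the saddle point; level, geometries and harmonic frequencies: B3LYP-D3(BJ)/def2-SVP, gas phase; both barriers count from the separated molecules. The zero-point energy is the vibrational energy left at absolute zero; the saddle point's share less the starting point's is added to the electronic barrier. This step's barrier is 65.3 kcal/mol in electronic energy and 62.8 kcal/mol with zero-point energy: a correction of -2.5 kcal/mol. -2.1 kcal/mol is the median correction over 48 of the class's steps, and -3.6 kcal/mol to -0.9 kcal/mol holds four in five of them; the step told here lies inside that range. With 2.1 kcal/mol taken off, the electronic barrier met the barrier with zero-point energy within 1.5 kcal/mol in at least four of five counted steps; the same serves for a further step of the class. What the median correction gives here, 63.2 kcal/mol, misses the computed 62.8 kcal/mol by 0.4 kcal/mol: inside the margin.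

How often such an estimate holds was counted on some computed cases of the class; for further cases it may hold less often.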